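Note to self: the bonds to look at in `O=C1Nc2ccccc2/C1=C\c1c(O)ccc(OC[CH:2]=[CH2:9])[c:3]1>>O=C1Nc2ccccc2/C1=C\c1c(O)ccc2[c:3]1[C@H:2]([CH2:9])CO2` are C2-C3 and C9-C2. C2-C3 forms. C9-C2 turns into a single bond, and C9 becomes a methylene end carrying the radical. No bond breaks as drawn. As drawn, the step is a five-membered ring closure by an aryl radical onto an allyl group.

What sits around the reacting atoms? C3 is a benzene ring carbon with no hydrogen, flanked by the ring carbon that bears the ether oxygen and the ring carbon that bears the alkene link to the amide ring system. C2 carries one hydrogen, the ether methylene and C9. The tether from C3 to C2 runs through that ring carbon, the ether oxygen and the methylene. The alkene offers two carbons, and the drawing has C3 bonding to the inner one, C2, with terminal C9 left outside the new ring.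

How long is the forming bond at the transition state, and how much has the alkene stretched there? The optimised structure shows C2-C3 measuring 2.33 Å at the saddle and a C9-C2 distance of 1.34 Å in the transition structure. For the alkene bond on either side of it, the computation finds a C9-C2 separation of 1.32 Å at the reactant end of the path and a C9-C2 distance of 1.48 Å at the end of the path. The new bond itself comes to a C2-C3 distance of 1.52 Å in the path's last minimum.

How high is the climb, and where does the energy sit once the ring is shut? From here on, values are gas-phase electronic energy, counted from the minimum on the reactant side. A neural network potential named OrbMol v2 gave both energies and geometries. The ring closure has a 1.4 kcal/mol barrier. The step closes with a -34.6 kcal/mol reaction energy between the path's two minima. The path started from one initial conformer. The potential was built to copy ωB97M-V with def2-TZVPD.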